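Two bonds have to be made in `COC(=O)[C:9]#[N+:8][N-:7]C.CC[N:6]=[C:4]=[S:3]>>CC/[N:6]=[c:4]1\[n:7](C)[n:8][c:9](C(=O)OC)[s:3]1`: C9-S3 forms and N7-C4 forms, and the drawing shows no bond that comes apart. On the left, C9 carries the ester group and is triply bonded to N8, which bears a positive formal charge, while N7 bears the negative charge and a methyl group. In the other partner, C4 stands between N6, which carries the ethyl group, and S3, with a double bond to each. The new bonds join the two ends of the chain C9, N8, N7 to S3 and C4, so a ring closes and N6 stays outside it. S3-C4 drops to a single bond, and C9-N8 drops from a triple to a double bond. The ring of the product has five members: one sulfur, two carbons and two nitrogens. As drawn, from left to right, this step is a 1,3-dipolar cycloaddition of a nitrile imine to an isothiocyanate.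

What is the height of the climb to the saddle point between these structures? One saddle point can carry several numbers, all of them correct, so the question needs sharpening. Which kind of energy is meant, which level of theory, which surroundings? And how wide is the spread of those numbers?

To fix a reference, the level is ωB97M-V/def2-TZVP//B3LYP-D3(BJ)/def2-SVP in the gas phase, the energies are given in electronic energy and a barrier is counted from the separated molecules, unless something else is named. In those terms the saddle point carries a barrier of 7.1 kcal/mol at ωB97M-V/def2-TZVP//B3LYP-D3(BJ)/def2-SVP in the gas phase, in electronic energy, above the separated molecules.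

That bare electronic energy is the foot of a ladder. Each rung changes what is counted and leaves the structures alone. With zero-point energy the calculation has a barrier of 7.4 kcal/mol at ωB97M-V/def2-TZVP//B3LYP-D3(BJ)/def2-SVP in the gas phase, in electronic energy with zero-point energy, above the separated molecules. The enthalpy rung carries a barrier of 7.1 kcal/mol at ωB97M-V/def2-TZVP//B3LYP-D3(BJ)/def2-SVP in the gas phase, in enthalpy, above the separated molecules. The free-energy rung, with every vibration treated as harmonic, carries a barrier of 20.7 kcal/mol at ωB97M-V/def2-TZVP//B3LYP-D3(BJ)/def2-SVP in the gas phase, in free energy (harmonic, 1 atm), above the separated molecules. At B3LYP-D3(BJ)/def2-SVP in the gas phase, free energy (harmonic, 1 atm) in place of electronic energy raises the barrier, counted from the separated molecules, by 13.6 kcal/mol.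

The treatment of low modes after Grimme gives each vibration an entropy between that of a harmonic oscillator and that of a free rotor, the softer the vibration the closer to the rotor, while zero-point energy and enthalpy stay harmonic. With that treatment the saddle point has a barrier of 21.0 kcal/mol at ωB97M-V/def2-TZVP//B3LYP-D3(BJ)/def2-SVP in the gas phase, in free energy (low modes after Grimme, 1 atm), above the separated molecules. The standard state is the remaining choice on this ladder. Taken to the other standard state, the harmonic treatment gives a barrier of 18.8 kcal/mol at ωB97M-V/def2-TZVP//B3LYP-D3(BJ)/def2-SVP in the gas phase, in free energy (harmonic, 1 M), above the separated molecules. The low-mode treatment there gives a barrier of 19.1 kcal/mol at ωB97M-V/def2-TZVP//B3LYP-D3(BJ)/def2-SVP in the gas phase, in free energy (low modes after Grimme, 1 M), above the separated molecules.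

The next variable is the electronic method, with the geometries held fixed. With the saddle point and the minima on both sides kept as optimised at B3LYP-D3(BJ)/def2-SVP, the barrier in electronic energy above the separated molecules in the gas phase comes to 2.5 kcal/mol at B3LYP-D3(BJ)/def2-SVP, 10.0 kcal/mol at B3LYP/6-31G(d), 8.6 kcal/mol at M06-2X/def2-TZVP, 2.3 kcal/mol at PBE0-D3(BJ)/def2-SVP and 7.1 kcal/mol at ωB97M-V/def2-TZVP. Taking the single points in turn, in electronic energy in the gas phase, the change from B3LYP-D3(BJ)/def2-SVP to B3LYP/6-31G(d)//B3LYP-D3(BJ)/def2-SVP raises the barrier, counted from the separated molecules, by 7.5 kcal/mol. Next, in electronic energy in the gas phase, the change from B3LYP-D3(BJ)/def2-SVP to M06-2X/def2-TZVP//B3LYP-D3(BJ)/def2-SVP raises the barrier, counted from the separated molecules, by 6.1 kcal/mol. Last, in electronic energy in the gas phase, the change from B3LYP-D3(BJ)/def2-SVP to PBE0-D3(BJ)/def2-SVP//B3LYP-D3(BJ)/def2-SVP moves the barrier, counted from the separated molecules, by 0.2 kcal/mol: the two values count as about the same.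

Surroundings come at the end: two solvents, each in two continuum models. For the one solvent, at B3LYP-D3(BJ)/def2-SVP, in electronic energy, a conductor-like polarizable continuum model of acetonitrile in place of the gas phase raises the barrier, counted from the separated molecules, by 2.9 kcal/mol, and at B3LYP-D3(BJ)/def2-SVP, in electronic energy, the SMD (solvation model based on density) continuum model of acetonitrile in place of the gas phase raises the barrier, counted from the separated molecules, by 3.3 kcal/mol. For the other solvent, at B3LYP-D3(BJ)/def2-SVP, in electronic energy, a conductor-like polarizable continuum model of toluene in place of the gas phase raises the barrier, counted from the separated molecules, by 1.7 kcal/mol, and at B3LYP-D3(BJ)/def2-SVP, in electronic energy, the SMD (solvation model based on density) continuum model of toluene in place of the gas phase raises the barrier, counted from the separated molecules, by 2.3 kcal/mol.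

There remains the place where the step leads. The reaction closes with a reaction energy of -38.8 kcal/mol at B3LYP-D3(BJ)/def2-SVP in the gas phase, in electronic energy, between the minima at the two ends of the path. The step ends with a reaction energy of -48.2 kcal/mol at ωB97M-V/def2-TZVP//B3LYP-D3(BJ)/def2-SVP in the gas phase, in electronic energy, between the minima at the two ends of the path.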